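At the reactant end of the path stands one molecule, the alcohol `CC[C@@H](C)CO`, here with its reacting atoms labelled: `C[CH2:9][C@@H:4](C)[CH2:1][OH:5]`. The reaction under discussion splits it into two molecules: `C[CH2:9][C@@H:4](C)[CH2:1][OH:5]>>C[CH3:9].C[CH2:4][CH:1]=[O:5]`. The connectivity carries the argument at this stage. O5 is the hydroxyl oxygen and bears H5. C1 bears O5, H1 and one further hydrogen. C4 is bonded to C1, to a methyl group, to one hydrogen and to C9, and C9 is the methylene carbon of an ethyl group.

On the product side, `C[CH3:9]` contains C9 and H5, while `C[CH2:4][CH:1]=[O:5]` contains C4, C1, O5 and H1. Setting the two sides against each other yields the list of changes. C9-C4 breaks, O5-H5 breaks and C1-H1 breaks. C9-H5 forms and C4-H1 forms. C1-O5 rises to a double bond. Three bonds are lost and two are made. H5 passes from O5 to C9, and H1 passes from C1 to C4. C9 keeps its methyl group, and C4 keeps its own methyl group and its bond to C1. The calculation finds that the reacting atoms form a ring of six atoms at the transition state. The drawings say nothing on the order of these changes or on their cost.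

Following these bonds along the path requires two conventions. Barriers are counted from the minimum at the reactant end of the path; unless something else is named they are given in electronic energy, in the gas phase, at B3LYP-D3(BJ)/def2-SVP. The charges are IAO charges and the bond orders are of Wiberg's kind, in the IAO basis.

The atoms to look at are H5, C9 and C4: at 25% of the stretch of the path in which the bonds change the electronic energy at B3LYP-D3(BJ)/def2-SVP in the gas phase is 67.9 kcal/mol above the minimum at the reactant end of the path, with C4-H1 at 2.08 Å (bond order 0.01), C9-H5 at 1.70 Å (0.13), C1-H1 at 1.11 Å (0.90), O5-H5 at 1.01 Å (0.73), C9-C4 at 2.27 Å (0.72).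

Where does the transition state lie? The transition state comes at 45% of the stretch of the path in which the bonds change. Judged by how far the bond changes have come at the transition state, 48% on average (under 40% early, over 60% late), the transition state is central; the per cent of the stretch says where it lies on the way, which is another measure. How high does it stand? The calculation gives a barrier in electronic energy above the minimum at the reactant end of the path at B3LYP-D3(BJ)/def2-SVP in the gas phase that comes to 92.3 kcal/mol, and beside it stands a barrier in electronic energy above the minimum at the reactant end of the path at ωB97M-V/def2-TZVP//B3LYP-D3(BJ)/def2-SVP in the gas phase that comes to 98.4 kcal/mol.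

Do the bonds change together or one after the other? Along the path C4-H1 lags behind C9-C4, and along the path C9-H5 changes before C1-H1. In figures, C9-C4 reaches half of its change at 36% of the stretch of the path in which the bonds change, and C4-H1 reaches half of its change at 77% of that stretch. For H5, along the path O5-H5 and C9-H5 change together. The path has a single stage.

The atoms to look at now are H1, C1 and C4: at 74% of the stretch of the path in which the bonds change the electronic energy at B3LYP-D3(BJ)/def2-SVP in the gas phase is 79.1 kcal/mol above the minimum at the reactant end of the path, with C4-H1 at 1.56 Å (bond order 0.41), C9-H5 at 1.10 Å (0.88), C1-H1 at 1.27 Å (0.48), O5-H5 at 1.79 Å (0.06), C9-C4 at 2.56 Å (0.05). The point at 74% of that stretch is not the path's end: its energy stands 74.4 kcal/mol above the minimum at the product end of the path. The step as drawn carries a reaction energy of 4.7 kcal/mol in electronic energy between the minima at the two ends of the path at B3LYP-D3(BJ)/def2-SVP in the gas phase.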